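`C[CH2:5]C.[H]/N=[c:8]1\[n:2][c:3]1C`

Start with what sits on the atoms that will react. In propane the reacting carbon is C5, the middle carbon, with a methyl group on each side and one of its hydrogens named H5. The other partner holds a three-membered ring. The ring atoms are C3, N2 and C8. C3 carries a methyl group, N2 carries nothing beyond the ring, and C8 carries an exocyclic nitrogen that bears one hydrogen.

Written out with its labels, the reaction is `C[CH2:5]C.[H]/N=[c:8]1\[n:2][c:3]1C>>C[CH:3]([N:2]=[C:8]=N)[CH:5](C)C`.

What must change? Compare the two sides. C3-H5 and C3-C5 form, while C5-H5 and C3-C8 break, so two bonds form and two break. On the right-hand side the ring is gone. C3 keeps N2 and its methyl group and now also holds the former H5 and C5, while N2 is joined to C8 by a double bond and C8 to the outer nitrogen by another.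

What would you make of this from the structures alone? The forecaster expected the break of C3-C8 to leave C3 as a carbene-like centre with nitrogen beside it. The forecaster pictured a ring opening coupled to a carbene insertion into the carbon-hydrogen bond at C5. The forecaster reasoned that such a carbon should take the hydrogen first and close the new carbon-carbon bond only afterward, so C3-H5 should develop before C3-C5. It expected a second phase behind the saddle point with C5 swinging in to complete C3-C5, and so it expected a path in two stages. The forecaster reasoned that the transition state should be central, since the break of C3-C8 should be advanced while C3-C5 should still be far off.

And the cost? The forecaster reasoned that the small ring should lower the cost of opening. It reasoned that nitrogen donation should make C3 a tame carbene, so the carbon-hydrogen bond of propane should not be activated cheaply. The forecaster concluded that ring opening and insertion combined should need a moderate barrier.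

Now follow the atoms along the path. What follows is electronic energy at B3LYP-D3(BJ)/def2-SVP in the gas phase wherever nothing else is named, with each barrier counted from the complex of the two partners. Charges are IAO charges and bond orders are Wiberg bond orders in the IAO basis.

Where do the four bonds stand near the start of the stretch? Keep your eye on H5, the atom shared by two of them. 2% into the stretch of the path in which the bonds change, the electronic energy at B3LYP-D3(BJ)/def2-SVP in the gas phase stands at 21.4 kcal/mol above the complex of the two partners; C3-H5 is 1.72 Å long (bond order 0.08), C3-C5 is 2.58 Å long (0.03), C5-H5 is 1.09 Å long (0.86), C3-C8 is 1.38 Å long (1.06).

Where does the saddle point come? The transition state comes at 48% of the stretch of the path in which the bonds change. What does the molecule look like there? 48% into the stretch of the path in which the bonds change, the electronic energy at B3LYP-D3(BJ)/def2-SVP in the gas phase stands at 54.8 kcal/mol above the complex of the two partners; C3-H5 is 1.15 Å long (bond order 0.69), C3-C5 is 2.20 Å long (0.26), C5-H5 is 1.59 Å long (0.22), C3-C8 is 1.48 Å long (0.84). The break of C3-C8 is less advanced at the transition state than the forecaster expected.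

How high is that point, then? The climb comes out as a barrier of 54.8 kcal/mol in electronic energy above the complex of the two partners at B3LYP-D3(BJ)/def2-SVP in the gas phase. Beside it stands a barrier of 59.1 kcal/mol in electronic energy above the complex of the two partners at ωB97M-V/def2-TZVP//B3LYP-D3(BJ)/def2-SVP in the gas phase. The blind forecast of 27.0 kcal/mol for the barrier in electronic energy above the complex of the two partners at B3LYP-D3(BJ)/def2-SVP in the gas phase came out 27.8 kcal/mol too low.

As for the place of the saddle point on the path, the blind forecast that the transition state would be central holds: judged by how far the bond changes have come, the transition state is central. Now compare the bonds there, one pair at a time. C5-H5 and C3-H5 are about equally far along at the transition state, and C3-H5 is further along than C3-C5 at the transition state. At the transition state, C3-C8 is less advanced than C5-H5.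

Now the sequence. The blind forecast that C3-H5 would change before C3-C5 along the path holds: along the path C3-C5 lags behind C3-H5. Take the two bonds to H5: C3-H5 is half changed at 40% of the stretch of the path in which the bonds change, and C5-H5 is half changed at 40% of that stretch. And the two bonds between carbons? C3-C5 is half changed at 61% of that stretch, and C3-C8 is half changed at 67% of that stretch.

What about the shape of the path as a whole? The blind forecast that the path would run in two stages does not hold: along the path the bonds change in one stage.

Next look beyond the saddle point, and watch the two bonds between carbons once more. 77% into the stretch of the path in which the bonds change, the electronic energy at B3LYP-D3(BJ)/def2-SVP in the gas phase stands at 31.8 kcal/mol above the complex of the two partners; C3-H5 is 1.09 Å long (bond order 0.90), C3-C5 is 1.98 Å long (0.73), C5-H5 is 2.14 Å long (0.01), C3-C8 is 1.74 Å long (0.39). At 77% of that stretch the path is not yet at its end: the energy there lies 78.3 kcal/mol above the minimum at the product end of the path. The whole step has a -46.5 kcal/mol reaction energy in electronic energy between the minima at the two ends of the path at B3LYP-D3(BJ)/def2-SVP in the gas phase.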